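`C/[N:9]=[N+:7](\C)[N-:3]c1c(F)c(F)c(F)c(F)c1F.FC(F)(F)[C:1]#[CH:6]`

Which bonds have to be made and broken, N9-C1 and N3-C6 among them, in the reaction `C/[N:9]=[N+:7](\C)[N-:3]c1c(F)c(F)c(F)c(F)c1F.FC(F)(F)[C:1]#[CH:6]>>C[N:9]1[N:7](C)[N:3](c2c(F)c(F)c(F)c(F)c2F)[CH:6]=[C:1]1C(F)(F)F`?

The step drawn here, read from left to right, is a 1,3-dipolar cycloaddition of an azimine to an alkyne.

Two bonds form: N9-C1 and N3-C6. No bond breaks outright, and the three nitrogens stay joined in the order N9, N7, N3. N9-N7 drops to a single bond, and C1-C6 drops from a triple bond to a double bond.

The azimine `C/[N:9]=[N+:7](\C)[N-:3]c1c(F)c(F)c(F)c(F)c1F` is an open chain of three nitrogens. N9 at one end bears a methyl group and is double-bonded to N7. N7, the middle nitrogen, bears a second methyl group and the formal positive charge. N3 at the other end is singly bonded to N7, bears the formal negative charge and carries a pentafluorophenyl group, a benzene ring with fluorine on each of its five remaining carbons.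

The alkyne `FC(F)(F)[C:1]#[CH:6]` has just two carbons in its triple bond. C1 bears the trifluoromethyl group, and C6 bears the one hydrogen. The pairing as drawn joins the methyl-bearing end of the nitrogen chain, N9, to the carbon with the trifluoromethyl group, C1, and the end with the pentafluorophenyl group, N3, to the carbon with the hydrogen, C6.

At the saddle point the reacting atoms N9, N7, N3, C6 and C1 form a ring of five atoms.

What is new in the product `C[N:9]1[C:1](C(F)(F)F)=[CH:6][N:3](c2c(F)c(F)c(F)c(F)c2F)[N:7]1C` is a five-membered ring of three nitrogens and two carbons, closed by N9-C1 and N3-C6. Each of the three nitrogens now has three single bonds, the formal charges are gone, and the ring keeps one carbon-carbon double bond.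

B3LYP-D3(BJ)/def2-SVP for energies, geometries and harmonic frequencies alike, ideal gases at 298.15 K and 1 atm each; in this class two molecules meet at the saddle point, and barriers count from the separated molecules.

The Gibbs free energy of activation is the electronic barrier plus the changes in zero-point energy and thermal enthalpy, plus the entropy term, which is minus the temperature times the change in entropy.

This reaction's barrier: 5.1 kcal/mol in electronic energy, 19.3 kcal/mol in free energy; the correction is +14.2 kcal/mol.

Two molecules become one unit at the saddle point, so free motion turns into vibration: the entropy term alone comes to +13.6 kcal/mol.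

338 reactions counted for the class: a median correction of +13.7 kcal/mol, four in five between +12.1 kcal/mol and +14.7 kcal/mol; here it lies inside that range.

What to try on a further reaction of the class: add 13.7 kcal/mol, allow a margin of 1.6 kcal/mol; at least four cases in five stayed inside that.

Here: 5.1 kcal/mol plus 13.7 kcal/mol makes 18.8 kcal/mol, against 19.3 kcal/mol computed: 0.5 kcal/mol apart, inside the margin.

How often such an estimate holds was counted on some computed cases of the class; for further cases it may hold less often.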